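What sits on the reacting atoms of `C(=O)(c1c(N(C[CH:1]=[CH2:8])C(c2c3c(cccc3)ncc2)=O)[c:7]cc(n1)OC)NCC1CCC1>>c1(C(=O)NCC2CCC2)c2N(C[C@@H:1]([c:7]2cc(n1)OC)[CH2:8])C(c1c2c(cccc2)ncc1)=O`? C7 is a carbon of a pyridine ring, drawn with an unpaired electron, and one of its ring neighbours bears the amide nitrogen. That nitrogen carries the allyl group, whose internal carbon is C1 and whose terminal methylene is C8. The ring also bears a methoxy group and a carboxamide. The step is a closure of a five-membered ring by an aryl radical onto an allyl group. What has to change? C1-C7 forms as a new bond, and C8-C1 falls to a single bond. In the product the unpaired electron is drawn on C8.

What could be said before any calculation? The forecaster reasoned that the aryl radical should be very reactive because its electron has no delocalization. The forecaster expected the main cost to be geometric, with the short tether having to hold the alkene near C7. The forecaster concluded that this geometric cost would set the electronic barrier. The forecaster expected a long forming bond at the transition state, and it reasoned that the tether would pull the atoms slightly together.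

A sceptic asks first for the distance. How far apart are the two carbons at the saddle point? The calculation finds a C1-C7 separation of 2.28 Å in the transition structure, against C1-C7 measuring 1.52 Å in the path's last minimum. The blind forecast of 2.30 Å for C1-C7 at the saddle is 0.02 Å longer than the calculated value. And what of the alkene bond? The optimised structures show C8-C1 measuring 1.32 Å at the path's start, C8-C1 measuring 1.35 Å at the saddle point and C8-C1 measuring 1.48 Å at the path's product end.

Now the energy has to be known. For what follows, gas-phase electronic energy is meant, counted from the reactant-side minimum. The neural network potential OrbMol v2 supplied both geometries and energies. How high is the climb? It comes out as a barrier of 3.4 kcal/mol. The blind forecast of 6.0 kcal/mol for the barrier lies 2.6 kcal/mol over the calculated value. And what is the balance of the whole step? It comes to a -31.9 kcal/mol reaction energy from the first minimum to the last. The path was traced from a single starting conformer. The potential imitates ωB97M-V in def2-TZVPD.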